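When someone asks me for the barrier of this step, which number do I give?

Start with the bonds in `C/[CH:2]=[N+:8](/C)[O-:7].C[C:4](C)=[N:3]CC#N>>C[C@@H:2]1[N:8](C)[O:7][N:3](CC#N)[C:4]1(C)C`. C2-C4 forms and O7-N3 forms, and these two new bonds close the ring. C2-N8 drops to a single bond, and C4-N3 drops to a single bond. The product `C[C@@H]1N(C)ON(CC#N)C1(C)C` holds a five-membered ring. As drawn, from left to right, this step is a 1,3-dipolar cycloaddition of a nitrone to an imine. This way round is one of two ways in which these two partners could add; calculation alone does not settle which way such partners take in an experiment.

Now for your question, taken in parts. How high does the exo saddle point of this step stand above the two molecules on their own? How far does that figure move from one kind of energy to the next? And where does the step lead?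

All the figures that come now belong to one and the same saddle point, and each is correct once its kind of energy, its zero, its level and its medium are named. As our convention, energies are given in electronic energy at ωB97M-V/def2-TZVP//B3LYP-D3(BJ)/def2-SVP in the gas phase and a barrier is counted from the separated molecules, unless something else is named.

Our starting figure is a barrier of 30.6 kcal/mol in electronic energy above the separated molecules at ωB97M-V/def2-TZVP//B3LYP-D3(BJ)/def2-SVP in the gas phase. Turning to zero-point energy, we get a barrier of 32.9 kcal/mol in electronic energy with zero-point energy above the separated molecules at ωB97M-V/def2-TZVP//B3LYP-D3(BJ)/def2-SVP in the gas phase.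

The enthalpy of activation is the enthalpy difference between the saddle point and the separated molecules, with the thermal energy and the pressure-volume term included beside the electronic and zero-point energies. For this step, the calculation places it at a barrier of 31.7 kcal/mol in enthalpy above the separated molecules at ωB97M-V/def2-TZVP//B3LYP-D3(BJ)/def2-SVP in the gas phase.

With free energy, the saddle point stands at a barrier of 47.8 kcal/mol in free energy (harmonic, 1 atm) above the separated molecules at ωB97M-V/def2-TZVP//B3LYP-D3(BJ)/def2-SVP in the gas phase. Seen from the level of the geometry, at B3LYP-D3(BJ)/def2-SVP in the gas phase, free energy (harmonic, 1 atm) in place of electronic energy raises the barrier, counted from the separated molecules, by 17.2 kcal/mol. Treating the low modes after Grimme, we arrive at a barrier of 47.6 kcal/mol in free energy (low modes after Grimme, 1 atm) above the separated molecules at ωB97M-V/def2-TZVP//B3LYP-D3(BJ)/def2-SVP in the gas phase.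

The standard state is one further choice to name whenever you quote a free energy. On the new standard state, the harmonic treatment gives a barrier of 45.9 kcal/mol in free energy (harmonic, 1 M) above the separated molecules at ωB97M-V/def2-TZVP//B3LYP-D3(BJ)/def2-SVP in the gas phase. With the low modes after Grimme on that same standard state, the value is a barrier of 45.7 kcal/mol in free energy (low modes after Grimme, 1 M) above the separated molecules at ωB97M-V/def2-TZVP//B3LYP-D3(BJ)/def2-SVP in the gas phase.

That leaves the end of the path. The geometry level shows a reaction energy that comes to 21.3 kcal/mol in electronic energy between the minima at the two ends of the path at B3LYP-D3(BJ)/def2-SVP in the gas phase. The step has a reaction energy that comes to 14.6 kcal/mol in electronic energy between the minima at the two ends of the path at ωB97M-V/def2-TZVP//B3LYP-D3(BJ)/def2-SVP in the gas phase.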